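Notes to self on the ethyl formate elimination, `[CH3:7][CH2:4][O:6][CH:5]=[O:3]>>[CH2:7]=[CH2:4].[O:6]=[CH:5][OH:3]`. Start with what sits where in `[CH3:7][CH2:4][O:6][CH:5]=[O:3]`. C7 is a methyl end that carries H7 and is joined to C4. C4 is a methylene carbon bound to the ester oxygen O6. O6 is bound to the formyl carbon C5, which bears one hydrogen and the carbonyl oxygen O3. Both carbons that end up in the alkene carry nothing but hydrogens. The products are `[CH2:7]=[CH2:4]` and `[O:6]=[CH:5][OH:3]`, so H7-C7 breaks and C4-O6 breaks, while H7-O3 forms. C7-C4 and C5-O6 each rise to a double bond, and C5-O3 drops to a single bond. At the transition state the reacting atoms form a ring of six atoms.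

Now the reasoning from the structures alone. The forecaster reasoned that the electrons shift around this ring in a single motion. It reasoned that no substituent on C4 or C7 would help the developing alkene, so the ethyl group should be the least favourable case of its kind. The forecaster thought that the hydrogen on C5 would make O3 slightly less basic than an alkyl group there would. One would therefore expect a barrier at the upper end of the range that the forecaster assumed for such eliminations. For the reaction energy, the forecaster argued that trading a carbon-oxygen single bond and a carbon-hydrogen bond for an oxygen-hydrogen bond and a carbon-carbon pi bond should cost energy. It reasoned that the entropy gain of fragmentation would not appear in an electronic energy.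

Convention for everything below: energies are given in electronic energy at ωB97M-V/def2-TZVP//B3LYP-D3(BJ)/def2-SVP in the gas phase, unless something else is named, and a barrier is counted from the reactant at its lowest located minimum. The saddle point comes with a barrier in electronic energy above the reactant at its lowest located minimum at ωB97M-V/def2-TZVP//B3LYP-D3(BJ)/def2-SVP in the gas phase that comes to 53.4 kcal/mol. The blind forecast of 51.0 kcal/mol for the barrier in electronic energy above the reactant at its lowest located minimum at ωB97M-V/def2-TZVP//B3LYP-D3(BJ)/def2-SVP in the gas phase lies 2.4 kcal/mol under the calculated value. On the balance between the two sides, the blind forecast of 17.0 kcal/mol for the reaction energy in electronic energy between the separate, relaxed molecules of the two sides at ωB97M-V/def2-TZVP//B3LYP-D3(BJ)/def2-SVP in the gas phase lies 3.2 kcal/mol under the calculated value.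

One saddle point, several barriers. Zero-point energy is the next stop: going from electronic energy to electronic energy with zero-point energy at B3LYP-D3(BJ)/def2-SVP in the gas phase lowers the barrier, counted from the reactant at its lowest located minimum, by 4.8 kcal/mol. The thermal step then leaves a barrier in enthalpy above the reactant at its lowest located minimum at ωB97M-V/def2-TZVP//B3LYP-D3(BJ)/def2-SVP in the gas phase that comes to 48.5 kcal/mol. With the harmonic entropy included, the calculation has a barrier in free energy (harmonic, 1 atm) above the reactant at its lowest located minimum at ωB97M-V/def2-TZVP//B3LYP-D3(BJ)/def2-SVP in the gas phase that comes to 48.1 kcal/mol. The treatment of low modes after Grimme places each vibration's entropy between that of a harmonic oscillator and that of a free rotor, closer to the rotor the softer the vibration, while zero-point energy and enthalpy stay harmonic. Applied to this step it yields a barrier in free energy (low modes after Grimme, 1 atm) above the reactant at its lowest located minimum at ωB97M-V/def2-TZVP//B3LYP-D3(BJ)/def2-SVP in the gas phase that comes to 48.4 kcal/mol. Changing the standard state, I get a barrier in free energy (low modes after Grimme, 1 M) above the reactant at its lowest located minimum at ωB97M-V/def2-TZVP//B3LYP-D3(BJ)/def2-SVP in the gas phase that comes to 48.4 kcal/mol.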